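`COC[C:1]1=[C:9](OC)[CH2:7][S:3](=O)(=O)[CH2:6]1>>COC[C:1]([C:9](OC)=[CH2:7])=[CH2:6].O=[S:3]=O`

`COC(=O)[C:1]1=[C:9](OC)[CH2:7][S:3](=O)(=O)[CH2:6]1>>COC(=O)[C:1]([C:9](OC)=[CH2:7])=[CH2:6].O=[S:3]=O`

Read from left to right, both reactions drawn here are of one class: each is a cheletropic loss of sulfur dioxide from a 3-sulfolene to a diene.

One group is all that separates the two structures: the methoxymethyl member carries a methoxymethyl group on C1, and the methoxycarbonyl member carries a methoxycarbonyl group, an ester group, on the same atom. Everything else is shared. Each reactant is a five-membered ring of four carbons and one sulfur, and the sulfur holds two oxygens. Reading round the ring, C1 is double-bonded to C9, C9 is joined to C7, C7 to S3, S3 to C6, and C6 back to C1. C9 bears a methoxy group. In both reactions C7-S3 and C6-S3 break, and no new pair of atoms is joined. C7-C9 rises to a double bond, C1-C6 rises to a double bond, and C9-C1 drops to a single bond. The changed group is bonded to C1 through carbon. C1 keeps its three neighbours: it is next to C6, which loses its bond to S3, and it stands at one end of two bonds that change order. The products are sulfur dioxide and an open-chain diene, its four carbons running C7, C9, C1, C6, with the methoxy group on C9 and the changed group on C1.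

One set of geometries, from the gas phase, serves both media; a gap is called only where it is larger than 1.0 kcal/mol; for either member a barrier is the height above the reactant at its lowest located minimum; the kind of energy and the level stay the same throughout: electronic energy, at B3LYP-D3(BJ)/def2-SVP.

In the gas phase one finds a barrier of 17.5 kcal/mol for the methoxymethyl member and of 20.0 kcal/mol for the methoxycarbonyl member: the two lie 2.5 kcal/mol apart, and the methoxymethyl member has the lower barrier.

In a conductor-like polarizable continuum model of toluene the barrier is 18.0 kcal/mol for the methoxymethyl member and 20.9 kcal/mol for the methoxycarbonyl member: the methoxymethyl member has the lower one, by 2.9 kcal/mol.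

The barriers move by +0.5 kcal/mol for the methoxymethyl member and by +0.9 kcal/mol for the methoxycarbonyl member between the gas phase and the conductor-like model of toluene; the gap, the methoxycarbonyl member's barrier less the methoxymethyl member's, goes from +2.5 kcal/mol to +2.9 kcal/mol: a move of 0.4 kcal/mol.

Across 397 counted pairs of 293 reactions in this class, barriers move by 0.6 kcal/mol in the median, gaps by 0.4 kcal/mol, each taken without its sign; in eight of ten pairs the gap moves by 0.8 kcal/mol at most; of the 225 pairs whose gap is called in the gas phase, the order is kept in the conductor-like model of toluene by 197, turned round by none and too close to call for 28; this pair is among those counted.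

If a further pair of this class is in question, the estimate of the gap in the conductor-like model of toluene is the gap in the gas phase, to within 0.8 kcal/mol in eight cases of ten; a single barrier moves further, though by less than twice as much: 0.6 kcal/mol in the median against 0.4 kcal/mol; the 0.8 kcal/mol comes from the spread of the gaps' moves and holds nothing of the error of the continuum model.

For this pair the gap's move is 0.4 kcal/mol: within the 0.8 kcal/mol of eight in ten; the order of the two holds, with the methoxymethyl member the lower in the gas phase as in the conductor-like model of toluene.

How often such an estimate holds was counted on some computed cases of the class; for further cases it may hold less often.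

Outside that comparison, on the same geometries, the more reliable ωB97M-V/def2-TZVP gives gas-phase barriers of 31.8 kcal/mol for the methoxymethyl member and 33.6 kcal/mol for the methoxycarbonyl member.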